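The problem: a six-membered ring opens to a chain in one step, `[H]/[N:5]=[C:7]1/CC[CH2:8][CH2:1][O:4]1>>C(C[CH:8]=[CH2:1])[C:7]([NH2:5])=[O:4]`. How high is the barrier above the reactant, and what is the reaction energy? The convention for the answer comes next.

The saddle point and the energies at ωB97X-D3/def2-TZVP are those of the data set of Grambow, Pattanaik and Green: electronic energies with zero-point energy in the gas phase, each side as the set optimised it. The set checked that the motion of the imaginary mode fits the bonds that change and reports no path followed down from the saddle point. Bond orders (Wiberg, IAO basis) and IAO charges are ours, at B3LYP-D3(BJ)/def2-SVP on the set's geometries, as is any energy named at that level.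

Solution. Begin with the drawn structures. In the reactant `[H]/[N:5]=[C:7]1/CC[CH2:8][CH2:1][O:4]1` the ring oxygen O4 is bonded to both C1 and C7, and C7 carries a double bond to N5 outside the ring. C8 is the ring neighbour of C1 and bears H8. In the product `[CH2:1]=[CH:8]CC[C:7]([NH2:5])=[O:4]` the ring is open. C1-O4 breaks, C8-H8 breaks and N5-H8 forms. C8-C1 rises to a double bond, C7-O4 rises to a double bond, and N5-C7 drops to a single bond. The six atoms H8, C8, C1, O4, C7 and N5 make up a ring at the transition state.

What would one expect for the height? The forecaster reasoned that nitrogen should take up the hydrogen more readily than a carbonyl oxygen would, and that the amide carbonyl of the product should be very stable. It reasoned that both points should bring the barrier below that of an ordinary ester elimination. The forecaster judged that the ring should give no energetic help and that nothing next to C8 should weaken its bond to hydrogen.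

The calculation gives a barrier above the reactant that comes to 64.8 kcal/mol. On the height: the blind forecast of 42.0 kcal/mol for the barrier was 22.8 kcal/mol too low. For the two sides, the calculation gives a reaction energy that comes to -5.5 kcal/mol. The way back has a reverse barrier above the product that comes to 70.2 kcal/mol.

How stretched are the breaking bonds at the saddle point? The forecaster thought that stretching the carbon-oxygen bond should be the main cost, so that this bond should be strongly stretched. It pictured the hydrogen roughly in the middle between carbon and nitrogen.

The saddle point shows lengths of 1.48 Å for N5-H8 and 1.29 Å for C8-H8 and 2.12 Å for C1-O4 at the transition state. On the bond to hydrogen: the forecast of 1.35 Å for C8-H8 was 0.06 Å too long, which counts as a hit. On the bond to oxygen: the forecast of 2.05 Å for C1-O4 was 0.07 Å too short, which counts as a hit. On how the two breaking bonds stand to each other: at the transition state, C8-H8 is less advanced than C1-O4.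

Answer: a barrier of 64.8 kcal/mol above the reactant at ωB97X-D3/def2-TZVP; a reaction energy of -5.5 kcal/mol at ωB97X-D3/def2-TZVP.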